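The formyl member: `COC(=O)C[C:6]#[N+:9][S-:4].O=C[CH:2]=[CH2:1]>>COC(=O)C[C:6]1=[N:9][S:4][CH2:1][C@@H:2]1C=O`. The cyclopropyl member: `COC(=O)C[C:6]#[N+:9][S-:4].C1CC1[CH:2]=[CH2:1]>>COC(=O)C[C:6]1=[N:9][S:4][CH2:1][C@@H:2]1C1CC1`.

The pair shown is made of two reactions of a single class: from left to right as drawn, a 1,3-dipolar cycloaddition of a nitrile sulfide to an alkene each time.

One group separates the two structures: the formyl member has a formyl group on C2, and the cyclopropyl member has a cyclopropyl group on that atom. On the left-hand side of each reaction stand two molecules. One is the nitrile sulfide, with C6 triply bonded to N9, S4 attached to N9, a positive formal charge on N9 and a negative one on S4; C6 also carries a methylene group that leads to a methyl ester. The other is an alkene with a terminal C1 and a C2 that bears the varied group. On the right-hand side of each reaction stands one molecule, which holds a five-membered ring of three carbons, one nitrogen and one sulfur. That side has two bonds that the left-hand side lacks: C6-C2 and S4-C1. C6-N9 is drawn double there, C2-C1 drops to a single bond, and the formal charges on N9 and S4 are gone. The varied group stands on C2 on both sides, directly on an atom whose bonds change; on the right-hand side it lies outside the ring, with C2 joined to C1 and C6.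

Two reaction energies within 1.0 kcal/mol of each other are too close to call; otherwise the more negative one is named as the lower; a reaction energy is, for both members, the difference between the separate, relaxed molecules of the two sides, left-hand side subtracted from right-hand side; the four reaction energies are electronic energies, computed for the gas phase; the same structures, those optimised at B3LYP-D3(BJ)/def2-SVP, are used at both levels.

At B3LYP-D3(BJ)/def2-SVP, -44.7 kcal/mol is computed as the reaction energy of the formyl member, -47.7 kcal/mol as that of the cyclopropyl member: the cyclopropyl member is lower in reaction energy by 3.0 kcal/mol.

The formyl member's reaction energy at ωB97M-V/def2-TZVP amounts to -51.7 kcal/mol, the cyclopropyl member's to -54.8 kcal/mol; the two differ by 3.1 kcal/mol, with the cyclopropyl member the lower.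

Subtracting the formyl member's reaction energy from the cyclopropyl member's gives the energy of a formal exchange: the cyclopropyl member's reaction forwards, the formyl member's backwards.

The step from B3LYP-D3(BJ)/def2-SVP to ωB97M-V/def2-TZVP changes the reaction energy of the formyl member by -7.0 kcal/mol and that of the cyclopropyl member by -7.1 kcal/mol; that takes the difference from -3.0 kcal/mol to -3.1 kcal/mol: a change of 0.1 kcal/mol.

In this class, where 1,131 pairs of 621 reactions are counted, a reaction energy shifts by 7.4 kcal/mol in the median, a difference by 0.5 kcal/mol (sizes only); eight in ten differences change by 1.1 kcal/mol at most; a lower member can be named at B3LYP-D3(BJ)/def2-SVP in 879 pairs: at ωB97M-V/def2-TZVP the same member is lower in 798, the other in none, and the call is too close in 81; this pair is part of that count.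

For a pair of the class that was not counted, the difference at ωB97M-V/def2-TZVP can be put equal to the one at B3LYP-D3(BJ)/def2-SVP, a rule that is off by 1.1 kcal/mol or less eight times out of ten; in 798 of the 879 ranked pairs the lower member stays the same; single reaction energies are shifted at least twice as much, 7.4 kcal/mol against 0.5 kcal/mol in the median; the accuracy of either level is not what these counts test.

For this pair the rule is off by 0.1 kcal/mol, a miss within the 1.1 kcal/mol that covers eight pairs in ten; the ranking is the same both times: the cyclopropyl member lies lower at B3LYP-D3(BJ)/def2-SVP and at ωB97M-V/def2-TZVP.

How often such an estimate holds was counted on some computed cases of the class; for further cases it may hold less often.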